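`CCOc1ccc(-[n:2]2[n:9][n:3][c:1](C)[n:4]2)cc1`

Study note to myself: one saddle point, several numbers, all of them called the barrier.

Start with the drawing. The five-membered ring holds four nitrogens and one carbon. C1 carries the methyl group, and N2 carries the aryl ring with its ethoxy group. N4 is bonded to both of these atoms and carries no substituent. N9 is the ring neighbour of N2, N3 is the ring neighbour of C1, and neither of them has a group of its own.

The reaction as drawn: `CCOc1ccc(-[n:2]2[n:9][n:3][c:1](C)[n:4]2)cc1>>CCOc1ccc([N-:2][N+:4]#[C:1]C)cc1.[N:9]#[N:3]`

Reading across, C1-N3 breaks and N2-N9 breaks. N9 and N3 leave as `[N:9]#[N:3]`, with N9-N3 drawn as a triple bond. The other product, `C[C:1]#[N+:4][N-:2]c1ccc(OCC)cc1`, keeps the methyl group and the aryl ring, and it has a formal minus on N2 and a formal plus on N4, with C1-N4 drawn as a triple bond.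

The step drawn here, read from left to right, is a loss of dinitrogen from a 2,5-disubstituted tetrazole to a nitrile imine.

Questions to settle for this one step. How high is the saddle point between these two ends? What happens to that number as I go from one kind of energy to the next? From which minimum does the count start? And where does the step end up?

For the conventions, the level is ωB97M-V/def2-TZVP//B3LYP-D3(BJ)/def2-SVP in the gas phase and the energies are given in electronic energy, unless something else is named; a barrier is counted from the reactant at its lowest located minimum.

For the bare electronic energy, the calculation finds a 47.9 kcal/mol barrier in electronic energy above the reactant at its lowest located minimum at ωB97M-V/def2-TZVP//B3LYP-D3(BJ)/def2-SVP in the gas phase. The zero-point correction comes next, and it leaves a 44.3 kcal/mol barrier in electronic energy with zero-point energy above the reactant at its lowest located minimum at ωB97M-V/def2-TZVP//B3LYP-D3(BJ)/def2-SVP in the gas phase. Enthalpy is the next kind of energy, with a 44.9 kcal/mol barrier in enthalpy above the reactant at its lowest located minimum at ωB97M-V/def2-TZVP//B3LYP-D3(BJ)/def2-SVP in the gas phase.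

Now the quantity people usually mean when they talk about rates. The free energy of activation is the difference in free energy between the saddle point and the reactant, and it is the quantity that enters a rate expression. The computed value is a 43.6 kcal/mol barrier in free energy (harmonic, 1 atm) above the reactant at its lowest located minimum at ωB97M-V/def2-TZVP//B3LYP-D3(BJ)/def2-SVP in the gas phase. Changing the treatment of the low modes gives a 43.6 kcal/mol barrier in free energy (low modes after Grimme, 1 atm) above the reactant at its lowest located minimum at ωB97M-V/def2-TZVP//B3LYP-D3(BJ)/def2-SVP in the gas phase. Changing the standard state gives a 43.6 kcal/mol barrier in free energy (harmonic, 1 M) above the reactant at its lowest located minimum at ωB97M-V/def2-TZVP//B3LYP-D3(BJ)/def2-SVP in the gas phase. Making both changes gives a 43.6 kcal/mol barrier in free energy (low modes after Grimme, 1 M) above the reactant at its lowest located minimum at ωB97M-V/def2-TZVP//B3LYP-D3(BJ)/def2-SVP in the gas phase.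

Next, the starting point of the count. The left side of the reaction is one molecule, so the count starts on that molecule. The path has its own reactant end, and that end carries a 47.9 kcal/mol barrier in electronic energy above the minimum at the reactant end of the path at ωB97M-V/def2-TZVP//B3LYP-D3(BJ)/def2-SVP in the gas phase.

Last question: where does the step lead?

The step ends with a 22.5 kcal/mol reaction energy in electronic energy between the minima at the two ends of the path at ωB97M-V/def2-TZVP//B3LYP-D3(BJ)/def2-SVP in the gas phase.

Beside it stands a 20.4 kcal/mol reaction energy in electronic energy between the minima at the two ends of the path at B3LYP-D3(BJ)/def2-SVP in the gas phase.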